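Question: through what transition state, and over what barrier, does `CN(C)[C:3](=[S:2])[O:8][CH2:5]/[CH:4]=[CH:9]/c1ccccc1F>>CN(C)[C:3]([S:2][C@@H:9](c1ccccc1F)[CH:4]=[CH2:5])=[O:8]` run?

The ring of atoms in which the bonds change has six members: S2, C3, O8, C5, C4 and C9. As drawn, from left to right, this step is a [3,3] rearrangement of an O-allylic thiono compound to the S-allylic thiolo compound, drawn as one step. Reading the two drawings against each other, S2-C9 forms and O8-C5 breaks. In the same step C3-O8 rises to a double bond and S2-C3 drops to a single bond, while C5-C4 rises to a double bond and C4-C9 drops to a single bond.

Next come the groups on the reacting atoms. C3 carries the dimethylamino group, C9 carries the ortho-fluorophenyl ring and one hydrogen, and C5 is a methylene end. The new bond therefore joins sulfur to the aryl-bearing carbon, and the old bond to oxygen is lost at the methylene end.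

By bond order is meant the Wiberg bond order in the IAO basis, by charge the IAO charge, at B3LYP-D3(BJ)/def2-SVP. Three questions are open. Does S2 bind C9 while O8 still holds C5? Which of the two bonds changes first? Where between reactant and product does the saddle point lie?

The calculation locates a chair transition state with a single imaginary frequency of 343i cm-1. The optimised saddle point has S2-C9 at 2.65 Å and O8-C5 at 1.94 Å at the transition state. For comparison, the ends of the path have O8-C5 at 1.44 Å at the reactant end of the path and S2-C9 at 1.87 Å at the product end of the path. Both bonds are present at the saddle point, with a bond order of 0.26 for S2-C9 at the transition state and a bond order of 0.39 for O8-C5.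

How far has each one come? S2-C9 has covered 27% of the way to its product bond order, and O8-C5 has covered 57% of the way to its product bond order. As for the sequence, along the path O8-C5 changes before S2-C9. The motion across the saddle point gives a second view of the two bonds: O8-C5 makes up 81% of the stretching of the two forming and breaking bonds in the imaginary mode. Placing the whole structure on the path, on average the two forming and breaking bonds stand at 42% of their change in bond order at the transition state, and the saddle point is central. The path has a single stage.

What happens to the charge on the two heteroatoms? Oxygen carries -0.33 e on O8 at the reactant end of the path and then -0.45 e on O8 at the transition state. Sulfur carries -0.31 e on S2 at the reactant end of the path and then -0.26 e on S2 at the transition state.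

That leaves the height of the climb. Here the level is ωB97M-V/def2-TZVP//B3LYP-D3(BJ)/def2-SVP in the gas phase, energies are told in enthalpy and a barrier is measured from the reactant at its lowest located minimum, save where something else is named. Across the functionals, one set of structures, the saddle point and the minima on both sides as optimised at B3LYP-D3(BJ)/def2-SVP, gives a barrier in enthalpy above the reactant at its lowest located minimum in the gas phase of 24.5 kcal/mol at B3LYP-D3(BJ)/def2-SVP, 22.8 kcal/mol at B3LYP-D3(BJ)/def2-TZVP, 33.0 kcal/mol at M06-2X/def2-TZVP, 31.2 kcal/mol at ωB97X-D/def2-TZVP and 30.7 kcal/mol at ωB97M-V/def2-TZVP.

Where does the step end? The rearrangement closes with a reaction energy that comes to -8.9 kcal/mol in enthalpy between the reactant and the product, each at its lowest located minimum at ωB97M-V/def2-TZVP//B3LYP-D3(BJ)/def2-SVP in the gas phase.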